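The bonds to make and break, as drawn in `C/[N:2]=[C:7](\c1ccc(F)cc1)[O:3][c:9]1ccccc1>>C[N:2]([C:7](c1ccc(F)cc1)=[O:3])[c:9]1ccccc1`: C9-N2 forms and C9-O3 breaks. As drawn, from left to right, this step is a Chapman rearrangement.

Left side, then. The reactant is an aryl imidate. Its carbon C7 has three partners: N2 by a double bond, O3 by a single bond, and a benzene ring that carries fluorine para to C7. N2 has just one other partner, the methyl group. O3 bridges C7 and C9, and C9 is a ring carbon of an unsubstituted phenyl group, so both ring carbons next to C9 bear hydrogen.

Right side. The product is an amide. N2 has three single bonds here, to the methyl carbon, to C7 and to C9, and it bears no hydrogen. O3 is a carbonyl oxygen with C7 as its one partner. C7 has N2, O3 and the fluorinated ring around it.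

Notes on the change: C9 passes from O3 to N2, taking its phenyl ring along. On each side, C9 is the one carbon of that ring bonded to a heteroatom. O3-C7 rises to a double bond and C7-N2 drops to a single bond. Both sides contain the same atoms, so the product is an isomer of the reactant.

The energies are electronic, in the gas phase; only the level of the energy changes: the geometries are those of B3LYP-D3(BJ)/def2-SVP; each reaction energy is taken between the reactant and the product, each at its lowest located minimum. This step's reaction energy reads -22.3 kcal/mol at B3LYP-D3(BJ)/def2-SVP and -20.9 kcal/mol at B3LYP-D3(BJ)/def2-TZVP; the shift is +1.4 kcal/mol. In this class, with 151 steps counted, the same change of level shifts the reaction energy by +1.0 kcal/mol in the median, by +0.2 kcal/mol to +1.6 kcal/mol in eight of ten; among those counted, this step lies inside that span. With a further step of this class in hand, the class's rule gives its reaction energy at B3LYP-D3(BJ)/def2-TZVP as the one at B3LYP-D3(BJ)/def2-SVP plus 1.0 kcal/mol, allowing 0.8 kcal/mol, that span's farthest reach from its median; what the margin covers is the shift's spread among the counted steps, not the error of either level. On this step: -22.3 kcal/mol plus 1.0 kcal/mol gives -21.3 kcal/mol, against -20.9 kcal/mol at B3LYP-D3(BJ)/def2-TZVP; 0.4 kcal/mol apart, inside the margin.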